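Question: the diene `FC(F)(F)/[CH:1]=[CH:2]/[CH:7]=[CH2:8]` and the alkyne `C[C:9]#[C:5]C#N` can join by an ortho path or by a meta path; how high is the barrier on each, and how do the two transition states differ?

Start with the groups on the reacting atoms. The diene is a chain of four carbons, C1, C2, C7 and C8. The trifluoromethyl group sits on the terminus C1, while the other terminus, C8, is a methylene end. C2 and C7 each carry one hydrogen. In the alkyne, C9 carries the methyl group and C5 carries the cyano group. Each alkyne carbon has one substituent and the two substituents differ, which leaves two distinct ways of pairing the diene termini with the alkyne carbons.

The ortho path is drawn as `FC(F)(F)/[CH:1]=[CH:2]/[CH:7]=[CH2:8].C[C:9]#[C:5]C#N>>C[C:9]1=[C:5](C#N)[C@@H:1](C(F)(F)F)[CH:2]=[CH:7][CH2:8]1`. Here C8-C9 forms and C1-C5 forms. The carbon bearing the trifluoromethyl group becomes bonded to the carbon bearing the cyano group, in the six-membered ring of `CC1=C(C#N)[C@@H](C(F)(F)F)C=CC1`. The meta path is drawn as `FC(F)(F)/[CH:1]=[CH:2]/[CH:7]=[CH2:8].C[C:9]#[C:5]C#N>>C[C:9]1=[C:5](C#N)[CH2:8][CH:7]=[CH:2][C@@H:1]1C(F)(F)F`. Here C8-C5 forms and C1-C9 forms. The carbon bearing the trifluoromethyl group now becomes bonded to the carbon bearing the methyl group, and the cyano-bearing carbon is bonded to the methylene carbon, in the six-membered ring of `C[C:9]1=[C:5](C#N)[CH2:8][CH:7]=[CH:2][C@@H:1]1C(F)(F)F`. The two paths share their other bond changes as drawn: C7-C2 rises to a double bond, C2-C1 and C8-C7 each drop to a single bond, and C9-C5 drops to a double bond. At each transition state the reacting atoms form a ring of six atoms.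

Several things remain open. How far has each new bond come at its transition state? How high is each barrier? Does the difference in pairing appear in the balance between the two new bonds, or in the energy of the reaction?

The new bonds come first, and they need a measure: the bond orders are of Wiberg's kind, in the IAO basis, at B3LYP-D3(BJ)/def2-SVP. Take the ortho path, with C8-C9 and C1-C5 as its new bonds. C8-C9 has covered 35% of the way to its product bond order at the ortho transition state, and C1-C5 has covered 22% of the way to its product bond order. Turning to the meta path, with C8-C5 and C1-C9 as its new bonds, C8-C5 has covered 28% of the way to its product bond order at the meta transition state, and C1-C9 has covered 30% of the way to its product bond order.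

Now the energies. What follows is electronic energy at ωB97M-V/def2-TZVP on geometries from B3LYP-D3(BJ)/def2-SVP in the gas phase, with each barrier counted from the separated molecules, wherever nothing else is named. Setting the two paths side by side, from the ortho path to the meta path the barrier in electronic energy above the separated molecules at ωB97M-V/def2-TZVP//B3LYP-D3(BJ)/def2-SVP in the gas phase goes down by 2.0 kcal/mol, from 26.3 kcal/mol to 24.3 kcal/mol. In the calculation, the meta path is favoured over the ortho path, of the paths computed.

What, then, distinguishes the two transition states? Where do they stand along their paths? The transition state is early in both paths. How much of the bond change has taken place at each? The mean share of their change in bond order that the two forming bonds have made at the ortho transition state, 28%, and that at the meta transition state, 29%, are about the same. How evenly are the two new bonds made on each path? The synchronicity at the meta transition state, 0.97, is larger than that at the ortho transition state, 0.76, and C1-C9 and C8-C5 are about equally far along at the meta transition state.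

What of the two products? The reaction energy in electronic energy between the separate, relaxed molecules of the two sides at ωB97M-V/def2-TZVP//B3LYP-D3(BJ)/def2-SVP in the gas phase on the ortho path, -63.3 kcal/mol, and that on the meta path, -62.9 kcal/mol, are about the same.

How do the two barriers stand at the level of the geometries? The barrier in electronic energy above the separated molecules at B3LYP-D3(BJ)/def2-SVP in the gas phase on the meta path, 18.2 kcal/mol, is lower than that on the ortho path, 20.2 kcal/mol.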